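On seeing `CC[C:8](C)=[C:3]=O.COC(C)=[C:7]=[O:6]>>CC[C@:8]1(C)[C:3](=O)[O:6]/[C:7]1=C(\C)OC`, the forecaster thought of two ketenes closing a four-membered lactone ring.

The step drawn here, read from left to right, is a [2+2] cycloaddition of two ketenes to a 4-alkylidene beta-lactone (the diketene type).

Partner A is `CC[C:8](C)=[C:3]=O`, which bears C3 and C8, and partner B is `COC(C)=[C:7]=[O:6]`, which bears O6 and C7.

What has to happen can be read off the drawing. Partner A carries an ethyl and a methyl group on C8, and C8 is double-bonded to C3, which keeps its own oxygen. Partner B carries a methyl and a methoxy group on the carbon next to C7, and C7 is double-bonded both to that carbon and to O6. Two bonds form, C8-C7 and C3-O6. C8-C3 drops to a single bond, and C7-O6 drops to a single bond. C8 ends up as a quaternary carbon, and the carbon with the methoxy group stays outside the ring, still double-bonded to C7.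

Which of the two new bonds should come first? The forecaster reasoned that the polarity of the two ketenes would settle the order. C8 should be the nucleophilic end of partner A, and C7 should be the electrophilic centre of partner B. That should put C8-C7 in the lead, with C3-O6 closing later. The forecaster pictured C8-C7 at the saddle point as clearly developing but not yet a bond, and it expected C3-O6 to be still long.

How should the transition state look as a whole? The forecaster argued that the cost of building a four-membered ring would keep the transition state from being early. It concluded that the transition state would be central.

How high should the barrier be? The methoxy group on the carbon next to C7 should push electron density into partner B and dull C7 as an electrophile. The two alkyl groups on C8 should burden the carbon that must become quaternary. The forecaster expected both effects to raise the barrier above that of an unsubstituted ketene pair.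

Now the calculation. The search ends on a structure with a single imaginary frequency of 120i cm-1. Of the stretching of the two forming bonds in the imaginary mode, C3-O6 makes up 86%.

What are the two contacts in that structure? The optimised geometry has C8-C7 at 1.66 Å at the transition state. The forecast of 2.05 Å for C8-C7 was 0.39 Å too long. Next comes C8-C7 at 1.53 Å at the product end of the path.

On the oxygen side stands C3-O6 at 2.54 Å at the transition state. The forecast of 2.35 Å for C3-O6 was 0.19 Å too short. Closure brings C3-O6 at 1.37 Å at the product end of the path.

How far have the bonds come? By bond order is meant the Wiberg bond order in the IAO basis, at B3LYP-D3(BJ)/def2-SVP. The two forming bonds show a bond order of 0.72 for C8-C7 at the transition state and a bond order of 0.11 for C3-O6. The two bonds drawn double in the partners carry a bond order of 1.15 for C8-C3 and a bond order of 1.43 for C7-O6. C8-C7 has covered 74% of the way to its product bond order, and C3-O6 has covered 11% of the way to its product bond order. On average the two forming bonds stand at 42% of their change in bond order. The calculation also reports a synchronicity of 0.25 at the transition state. C8-C7 is further along than C3-O6 at the transition state. As for the overall shape, the blind forecast that the transition state would be central holds: the transition state is central.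

Energy comes next. Energies are given in electronic energy at ωB97M-V/def2-TZVP//B3LYP-D3(BJ)/def2-SVP in the gas phase, unless something else is named, and a barrier is counted from the complex of the two partners. Where do the frontier orbitals of the two molecules lie? Partner A has the HOMO of partner A at -5.9 eV at B3LYP-D3(BJ)/def2-SVP and the LUMO of partner A at -0.8 eV at B3LYP-D3(BJ)/def2-SVP. Partner B has the HOMO of partner B at -5.9 eV at B3LYP-D3(BJ)/def2-SVP and the LUMO of partner B at -1.3 eV at B3LYP-D3(BJ)/def2-SVP. The gap from the HOMO of partner A to the LUMO of partner B at B3LYP-D3(BJ)/def2-SVP, 4.6 eV, is smaller than the gap from the HOMO of partner B to the LUMO of partner A at B3LYP-D3(BJ)/def2-SVP, 5.1 eV.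

What does each partner pay to reach its geometry? The electronic distortion energy of partner B at B3LYP-D3(BJ)/def2-SVP in the gas phase, 33.8 kcal/mol, is larger than that of partner A, 16.3 kcal/mol. Against both stands an electronic interaction energy of -41.7 kcal/mol between the two distorted partners at the transition state at B3LYP-D3(BJ)/def2-SVP in the gas phase. The 16.3 kcal/mol of electronic energy to distort partner A, the 33.8 kcal/mol of electronic energy to distort partner B and the electronic interaction energy of -41.7 kcal/mol between them add up to the barrier of 8.4 kcal/mol in electronic energy above the separated molecules at B3LYP-D3(BJ)/def2-SVP in the gas phase.

What remains is the step as a whole. It has a reaction energy in electronic energy between the minima at the two ends of the path at ωB97M-V/def2-TZVP//B3LYP-D3(BJ)/def2-SVP in the gas phase that comes to -38.1 kcal/mol. For the climb itself the calculation gives a barrier in electronic energy above the complex of the two partners at ωB97M-V/def2-TZVP//B3LYP-D3(BJ)/def2-SVP in the gas phase that comes to 16.1 kcal/mol. The blind forecast of 28.0 kcal/mol for the barrier in electronic energy above the complex of the two partners at ωB97M-V/def2-TZVP//B3LYP-D3(BJ)/def2-SVP in the gas phase was 11.9 kcal/mol too high.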